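Notes to self, starting from the drawing: `O=[C:4]=[CH:1]Br.COC(C[CH:3]=[O:7])OC>>COC(C[C@@H:3]1[C@@H:1](Br)[C:4](=O)[O:7]1)OC`. As drawn, from left to right, this step is a [2+2] cycloaddition of a ketene with a carbonyl compound to a beta-lactone.

Ketene side first. In `O=[C:4]=[CH:1]Br`, C1 carries one bromine and one hydrogen and is double-bonded to C4. C4 is the central carbon of the ketene: it has no hydrogen, and it holds double bonds to C1 and to an oxygen that has no label. Aldehyde side next. In `COC(C[CH:3]=[O:7])OC`, C3 is the aldehyde carbon, double-bonded to O7 and carrying one hydrogen. Its third neighbour is a methylene carbon, and that methylene is joined to a carbon with two methoxy groups and one hydrogen. None of the atoms in this side chain has a label, and none of its bonds changes.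

Now the bonds. Two bonds form. C1-C3 is a new bond between the bromine-bearing carbon of the ketene and the aldehyde carbon. C4-O7 is a new bond between the central carbon of the ketene and the aldehyde oxygen. C1-C4 drops to a single bond, and C3-O7 drops to a single bond. The unlabelled oxygen stays double-bonded to C4.

What is new in `COC(C[C@H:3]1[O:7][C:4](=O)[C@@H:1]1Br)OC` is a four-membered ring of C1, C3, O7 and C4. In that ring, C4 bears the carbonyl oxygen, C1 bears the bromine and a hydrogen, and C3 bears a hydrogen and the side chain with its two methoxy groups. C1 and C3 are both drawn as stereocentres.

B3LYP-D3(BJ)/def2-SVP, gas phase, for energies, geometries and harmonic frequencies alike; in this class two molecules meet at the saddle point, and both barriers count from the separated molecules. Vibrations keep half a quantum each even at absolute zero: the zero-point energy; its change on the way to the saddle point goes into the barrier. This reaction's barrier: 10.8 kcal/mol in electronic energy, 12.6 kcal/mol with zero-point energy; the correction is +1.8 kcal/mol. Over 380 counted reactions of the class: a median of +1.6 kcal/mol, +1.2 kcal/mol to +1.9 kcal/mol for four in five. What to try on a further reaction of the class: add 1.6 kcal/mol, allow a margin of 0.4 kcal/mol; at least four cases in five stayed inside that. 10.8 kcal/mol plus 1.6 kcal/mol makes 12.4 kcal/mol; computed: 12.6 kcal/mol; the gap, 0.2 kcal/mol, lies inside the margin.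

How often such an estimate holds was counted on some computed cases of the class; for further cases it may hold less often.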